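`C=[C:1](C#N)[CH2:4][O:8][C:6](N)=O`

Which bonds have to be made and broken among C1, C4, C6 and O8 can be read off the drawn reaction: `C=[C:1](C#N)[CH2:4][O:8][C:6](N)=O>>[O:8]=[CH2:4].C=[C:1](C#N)[C:6](N)=O`. The class of this step gathers steps that start from one molecule, drawn from two public data sets and recomputed at one level, in each of which, as here, a carbon-carbon bond forms, a carbon-carbon bond breaks, a carbon-oxygen bond breaks and a carbon-oxygen single bond becomes a double bond. Membership goes by the changing bonds and by which of them share an atom, not by what else the molecule bears; the largest member has 10 non-hydrogen atoms.

The starting molecule is a carbamate of a cyano-substituted allyl alcohol. C1 is the inner carbon of a carbon-carbon double bond whose other end is a terminal methylene, and C1 also bears the cyano group. C4 is a methylene carbon with two hydrogens, joined to C1 on one side and to the ester oxygen O8 on the other. O8 links C4 to C6. C6 is the carbamate carbon, and it bears an unsubstituted amino group and a doubly bonded oxygen. In this one step C6-C1 forms, C4-C1 breaks and C6-O8 breaks. C4-O8 rises to a double bond. At the saddle point the reacting atoms C1, C4, O8 and C6 make up a ring of four atoms. One molecule gives two: formaldehyde, made up of C4 with its two hydrogens and O8, and a cyanoacrylamide, in which C1 now carries the amide carbon C6 directly.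

One level throughout, B3LYP-D3(BJ)/def2-SVP, gas phase, geometries and harmonic frequencies included; in this class one molecule passes through the saddle point; each barrier is taken from the minimum at the reactant end of the path. Vibrations keep half a quantum each even at absolute zero: the zero-point energy; its change on the way to the saddle point goes into the barrier. In electronic energy the barrier is 93.4 kcal/mol, with zero-point energy 89.6 kcal/mol: this step's correction comes to -3.8 kcal/mol. Counted over 101 of the class's steps, the correction has a median of -3.2 kcal/mol; the middle four fifths reach from -4.4 kcal/mol to -2.2 kcal/mol; the step told here lies inside that range. For a further step of the class: its electronic barrier less 3.2 kcal/mol, margin 1.2 kcal/mol: enough in at least four of five counted steps. Here: 90.2 kcal/mol with the median correction, 89.6 kcal/mol by the calculation: 0.6 kcal/mol apart, inside the margin.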